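Start with the drawing, and look at the groups on the reacting atoms: `[F:4][C:8][F:6].CC(C)(c1ccc(C(F)(F)F)cc1)[C:3]#[CH:2]>>CC(C)(c1ccc(C(F)(F)F)cc1)[C:3]1=[CH:2][C@@:8]1([F:4])[F:6]`. The step drawn here, read from left to right, is an addition of a singlet carbene to an alkyne (a cyclopropene forms). What does C8 carry? Two fluorine atoms, F4 and F6, and no hydrogen: the reactant `[F:4][C:8][F:6]` is one carbon with two bonds, both of them to fluorine. And the other reactant, `[CH:2]#[C:3]C(C)(C)c1ccc(C(F)(F)F)cc1`? It ends in the triple bond C2-C3. C2 is the terminal carbon and bears one hydrogen. C3 bears a carbon that carries two methyl groups and a benzene ring, and on that ring a trifluoromethyl group stands para to the point of attachment. Are the two ends of the alkyne alike, then? No: one end has a hydrogen on it, and the other has a carbon that itself bears no hydrogen. Which bonds change as drawn? Two bonds form, C8-C2 and C8-C3, and both start from the same carbon. C2-C3 is drawn triple in the alkyne and double in the product, `CC(C)([C:3]1=[CH:2][C:8]1([F:4])[F:6])c1ccc(C(F)(F)F)cc1`. Now count the bonds at C8: two in the carbene, four in the product. What do the new bonds close? C2, C3 and C8 make up a three-membered ring. Every barrier here is an electronic energy at B3LYP-D3(BJ)/def2-SVP; nothing was optimised in a solvent model: the gas-phase geometries are kept, and the energy in such a model is computed on them as they are; every barrier is taken from the separated molecules. The barrier of this step is 5.2 kcal/mol in a conductor-like polarizable continuum model of acetonitrile, 3.2 kcal/mol in the SMD (solvation model based on density) continuum model of acetonitrile; the shift with the change of model is -2.0 kcal/mol. Among the steps counted for the class, 95 in all, a median shift of -1.9 kcal/mol is found, and a span of -2.2 kcal/mol to -1.3 kcal/mol for eight of ten; this step, itself counted, lies within that span. When a further step of the class is taken up, its barrier in the conductor-like model of acetonitrile less 1.9 kcal/mol stands for the one in the SMD model of acetonitrile; the margin that goes with the estimate is 0.6 kcal/mol, the span's greatest distance from the median; no error of a continuum model is in that margin, only the spread of the shift. For the step at hand, 5.2 kcal/mol less 1.9 kcal/mol gives 3.3 kcal/mol, beside 3.2 kcal/mol computed in the SMD model of acetonitrile, and that leaves 0.1 kcal/mol, inside the margin; the barrier in the conductor-like model of acetonitrile, left as it is, lies 2.0 kcal/mol from the value computed in the SMD model of acetonitrile. On the same geometries the more reliable ωB97M-V/def2-TZVP puts this step's gas-phase barrier 7.3 kcal/mol higher than B3LYP-D3(BJ)/def2-SVP does.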